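The reactant end of the path holds the two partners, the amine borane `COC[N@H+:3](C)[BH3-:9]` and the carbonyl compound `[CH2:5]=[O:2]`. Drawn as one equation, the step is `COC[N@H+:3](C)[BH3-:9].[CH2:5]=[O:2]>>COC[N:3](C)[BH2:9].[CH3:5][OH:2]`. As drawn, from left to right, this step is a transfer of two hydrogens from an amine borane to a carbonyl group.

In the amine borane, N3 bears a methyl group, a methoxymethyl group, the hydrogen H3 and the boron atom B9. N3 carries the formal positive charge and B9 the formal negative one. B9 holds three hydrogens, and H9 is the one of the three that moves. The oxygen of the methoxymethyl group carries no label, and no bond to it changes in the drawing. In the carbonyl compound, C5 bears two hydrogens and a double bond to O2, and these two atoms carry no formal charge.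

Setting the two sides of the drawing against each other, H3 moves from N3 to O2, and H9 moves from B9 to C5. Two bonds form, H3-O2 and H9-C5, and two break, H3-N3 and B9-H9. C5-O2 drops to a single bond. The formal charges are gone on the product side: `[BH2:9][N:3](C)COC` keeps the methyl and methoxymethyl groups on N3 and two hydrogens on B9, and in `[CH3:5][OH:2]` C5 holds three hydrogens and O2 holds one.

Energies are given in electronic energy at B3LYP-D3(BJ)/def2-SVP in the gas phase and a barrier is counted from the complex of the two partners, unless something else is named. The bond orders are of Wiberg's kind, in the IAO basis and the charges are IAO charges.

The atoms to watch are H3 and H9, each bonded to one atom in the reactants and to another in the products. At 1% of the stretch of the path in which the bonds change, the electronic energy at B3LYP-D3(BJ)/def2-SVP in the gas phase is 3.5 kcal/mol above the complex of the two partners, with H3-O2 at 1.73 Å (bond order 0.08), H9-C5 at 2.07 Å (0.07), H3-N3 at 1.03 Å (0.80), B9-H9 at 1.24 Å (0.89).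

Where does the transition state lie? The transition state lies at 41% of the stretch of the path in which the bonds change.

How high does that saddle point stand? The calculation gives a barrier of 8.3 kcal/mol in electronic energy above the complex of the two partners at B3LYP-D3(BJ)/def2-SVP in the gas phase. Beside it stands a barrier of 12.9 kcal/mol in electronic energy above the complex of the two partners at ωB97M-V/def2-TZVP//B3LYP-D3(BJ)/def2-SVP in the gas phase.

How far have the four bonds moved at the saddle point? At the transition state the four forming and breaking bonds stand, on average, at 37% of their change in bond order; under 40% counts as early and over 60% as late, so it is early; the per cent of the stretch measures something else, the place on the way. Along the path the bonds change in one stage.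

The bonds to read once again are H3-O2, H9-C5, H3-N3 and B9-H9. Where do they stand toward the close of the stretch? At 96% of the stretch of the path in which the bonds change, the electronic energy at B3LYP-D3(BJ)/def2-SVP in the gas phase is 13.8 kcal/mol below the complex of the two partners, with H3-O2 at 0.97 Å (bond order 0.80), H9-C5 at 1.11 Å (0.92), H3-N3 at 1.90 Å (0.07), B9-H9 at 2.07 Å (0.04).

The path goes on beyond the point at 96% of that stretch: the energy there is still 7.0 kcal/mol above the minimum at the product end of the path. The step as a whole has a reaction energy that comes to -20.8 kcal/mol in electronic energy between the minima at the two ends of the path at B3LYP-D3(BJ)/def2-SVP in the gas phase.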